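What can be read off the drawing before any energy is asked for? In `Fc1ccc([C:2]#[C:6][CH2:9][O:1][CH:4]=[CH2:8])cc1` the fluorophenyl ring sits on C2, one end of the triple bond to C6. C6 carries the methylene C9, C9 is bound to O1, and O1 bears the vinyl group made of C4 and C8. C8 and C9 hold only hydrogens. In the product `Fc1ccc([C:2]([CH2:8][CH:4]=[O:1])=[C:6]=[CH2:9])cc1` the ring is still on C2. C8-C2 forms and O1-C9 breaks. C4-O1 rises to a double bond and C8-C4 drops to a single bond. C9-C6 rises to a double bond, and C6-C2 goes from triple to double. The reacting atoms form a ring of six at the transition state.

How high should the climb be? The forecaster reasoned that bending a triple bond and building an allene would make this harder than the allyl analogue. It reasoned that the aryl ring on the alkyne carbon would stabilise the character developing there and give part of that cost back. The remote fluorine was expected to change next to nothing. For the reaction energy, the forecaster argued that trading the ether bond and vinyl ether for a carbon-carbon bond and a carbonyl should pay well, but that the allene would return part of the gain.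

Which number is meant by the barrier has to be fixed beforehand: unless something else is named, an energy here is an electronic energy at ωB97M-V/def2-TZVP on geometries from B3LYP-D3(BJ)/def2-SVP in the gas phase, and a barrier is counted from the minimum at the reactant end of the path. For this saddle point the calculation finds a barrier in electronic energy above the minimum at the reactant end of the path at ωB97M-V/def2-TZVP//B3LYP-D3(BJ)/def2-SVP in the gas phase that comes to 32.8 kcal/mol. On the height of the climb, the blind forecast of 29.0 kcal/mol for the barrier in electronic energy above the minimum at the reactant end of the path at ωB97M-V/def2-TZVP//B3LYP-D3(BJ)/def2-SVP in the gas phase came out 3.8 kcal/mol too low. The blind forecast of -13.0 kcal/mol for the reaction energy in electronic energy between the minima at the two ends of the path at ωB97M-V/def2-TZVP//B3LYP-D3(BJ)/def2-SVP in the gas phase came out 7.2 kcal/mol too high.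

What does vibration do to the bare number? With the zero-point term, going from electronic energy to electronic energy with zero-point energy at B3LYP-D3(BJ)/def2-SVP in the gas phase lowers the barrier, counted from the minimum at the reactant end of the path, by 1.6 kcal/mol. The enthalpy of activation is the gap between saddle point and reactant once zero-point and thermal energy have been added to the electronic energy of each. Here going from electronic energy to enthalpy at B3LYP-D3(BJ)/def2-SVP in the gas phase lowers the barrier, counted from the minimum at the reactant end of the path, by 2.1 kcal/mol. What remains to be known is the free energy, and the harmonic treatment yields a barrier in free energy (harmonic, 1 atm) above the minimum at the reactant end of the path at ωB97M-V/def2-TZVP//B3LYP-D3(BJ)/def2-SVP in the gas phase that comes to 33.4 kcal/mol. How are the softest vibrations handled, and which standard state is chosen? With both choices named, the result is a barrier in free energy (low modes after Grimme, 1 M) above the minimum at the reactant end of the path at ωB97M-V/def2-TZVP//B3LYP-D3(BJ)/def2-SVP in the gas phase that comes to 32.3 kcal/mol.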